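`COC(=O)[C:4]#[N+:7][N-:5]C.[CH2:9]=[O:3]`

Five atoms make up the ring in which the bonds change: C4, N7, N5, C9 and O3. Check that claim against the structures, and trust only what is drawn: `COC(=O)[C:4]#[N+:7][N-:5]C.[CH2:9]=[O:3]>>COC(=O)[C:4]1=[N:7][N:5](C)[CH2:9][O:3]1`. As drawn, from left to right, this step is a 1,3-dipolar cycloaddition of a nitrile imine to a carbonyl group.

Read the left side atom by atom. C4 carries the ester group and is joined to N7 by a triple bond. N7 bears the formal positive charge. N5, joined to N7 by a single bond, bears the formal negative charge and a methyl group. The second partner holds C9, with its two hydrogens, double-bonded to O3.

Now the right side. O3 is joined to C4 and N5 is joined to C9, so a ring of five atoms closes: C4, N7, N5, C9, O3. Two bonds form, C4-O3 and N5-C9. O3-C9 drops to a single bond. C4-N7 is drawn triple on the left and double on the right. The formal charges on N7 and N5 are gone from the drawing, and the ester group and the methyl group stay on C4 and N5.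

The drawing gives connections; when they change and at what cost is open. For that the calculation must speak, and its terms need stating: barriers are counted from the complex of the two partners; unless something else is named they are given in electronic energy, in the gas phase, at B3LYP-D3(BJ)/def2-SVP. In the same spirit, bond orders are Wiberg bond orders in the IAO basis.

How far apart do C4 and O3 stand, and N5 and C9? 2% into the stretch of the path in which the bonds change, the electronic energy at B3LYP-D3(BJ)/def2-SVP in the gas phase stands at 4.4 kcal/mol above the complex of the two partners; C4-O3 is 2.67 Å long (bond order 0.03), N5-C9 is 2.55 Å long (0.09).

Keep an eye on those four atoms. Where does the transition state lie? The transition state comes at 47% of the stretch of the path in which the bonds change. And what do C4-O3 and N5-C9 look like at that spot? 47% into the stretch of the path in which the bonds change, the electronic energy at B3LYP-D3(BJ)/def2-SVP in the gas phase stands at 9.4 kcal/mol above the complex of the two partners; C4-O3 is 2.14 Å long (bond order 0.22), N5-C9 is 2.15 Å long (0.31).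

In the calculation that saddle point carries a 9.4 kcal/mol barrier in electronic energy above the complex of the two partners at B3LYP-D3(BJ)/def2-SVP in the gas phase. Beside it stands an 11.1 kcal/mol barrier in electronic energy above the complex of the two partners at ωB97M-V/def2-TZVP//B3LYP-D3(BJ)/def2-SVP in the gas phase.

Does the per cent of the stretch also say how far the bond changes have come? Judged by how far the bond changes have come at the transition state, 26% on average (under 40% early, over 60% late), the transition state is early; the per cent of the stretch says where it lies on the way, which is another measure.

Do C4-O3 and N5-C9 change together, or one after the other? Along the path N5-C9 and C4-O3 change together. Where does each of the two reach its midpoint? N5-C9 is half changed at 62% of the stretch of the path in which the bonds change, and C4-O3 is half changed at 67% of that stretch. The path has a single stage.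

At 47% of the stretch of the path in which the bonds change the path is not yet at its end: the energy there lies 56.3 kcal/mol above the minimum at the product end of the path. The calculation gives a reaction energy in electronic energy between the minima at the two ends of the path at B3LYP-D3(BJ)/def2-SVP in the gas phase that comes to -46.9 kcal/mol.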